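`C/[C:9](N)=[N:1]/C[C:4](=O)[OH:3]`

The forecaster thought at once of N1 closing onto the acid carbon. Let us put the reactant `C/C(N)=N/CC(=O)O` on the board, and beside it the same molecule with labels, `C/[C:9](N)=[N:1]/C[C:4](=O)[OH:3]`. N1 is the doubly bonded nitrogen of the amidine unit. One methylene group separates it from C4, the carbon of the carboxylic acid. O3 is the hydroxyl oxygen on C4, and C9 is the amidine carbon that carries the methyl group and the amino group.

The product is `C[C:9](N)([OH:3])[N:1]1C[C:4]1=O`. Reading across, we see what has to happen. C4-N1 forms, and a three-membered ring closes that holds N1, the methylene carbon and the carbonyl carbon C4. C4-O3 breaks. C9-O3 forms, so the hydroxyl group ends up on C9, which now has four single bonds. The four reacting atoms N1, C4, O3 and C9 make up a four-membered ring at the transition state.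

Now the forecast, made from these drawings alone. The forecaster reasoned that a three-membered ring with a carbonyl in it would be costly to build from an acid. It reasoned further that the amidine unit would give up its delocalization once C9 becomes tetrahedral. The forecaster argued that the hydroxyl group should be a poor leaving group unless C9 takes hold of it during its departure, so that all three bonding changes would have to advance as one. The forecaster concluded that the barrier should be large and that the product should lie above the reactant. The forecaster inferred that the transition state should look like the product. For the geometry, it reasoned that C4-N1 would already be like a stretched single bond, and that C4-O3 would be largely broken.

We turn to the calculation, geometry to begin with. At the reactant end it gives C4-O3 at 1.34 Å at the reactant end of the path, and for the closed ring C4-N1 at 1.34 Å at the product end of the path. Between these two ends, the path has a single stage. The saddle point shows C4-N1 at 1.55 Å and C9-O3 at 1.90 Å and C4-O3 at 1.85 Å at the transition state.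

How far has each bond changed there? A word on the bookkeeping: the charges are IAO charges and the bond orders are of Wiberg's kind, in the IAO basis. The calculation gives a C4-N1 bond order of 0.72 at the transition state and a C4-O3 bond order of 0.41. For the two bonds at C4, at the transition state, C4-O3 and C4-N1 are about equally far along. For the new bond at the amidine carbon, C9-O3 has covered 42% of the way to its product bond order at the transition state. Over the whole set, the three forming and breaking bonds have made 56% of their change in bond order on average. The migrating oxygen is worth a look as well: the calculation gives O3 with a charge of -0.47 e at the reactant end of the path, and then O3 with a charge of -0.63 e at the transition state.

Now we need the energies, and the convention goes on the board: the level is B3LYP-D3(BJ)/def2-SVP in the gas phase and the energies are given in electronic energy, unless something else is named; a barrier is counted from the minimum at the reactant end of the path. The calculation gives a 74.5 kcal/mol barrier in electronic energy above the minimum at the reactant end of the path at B3LYP-D3(BJ)/def2-SVP in the gas phase. For the step as a whole it gives a reaction energy of 39.9 kcal/mol in electronic energy between the minima at the two ends of the path at B3LYP-D3(BJ)/def2-SVP in the gas phase.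

That leaves the verdicts, which we take item by item. On the height of the climb: the blind forecast of 48.0 kcal/mol for the barrier in electronic energy above the minimum at the reactant end of the path at B3LYP-D3(BJ)/def2-SVP in the gas phase came out 26.5 kcal/mol too low. On where the saddle point sits along the path: the blind forecast that the transition state would be late does not hold: the saddle point is central. On the ring-closing bond: the blind forecast of 1.85 Å for C4-N1 at the transition state came out 0.30 Å too long. On the bond to the departing hydroxyl group: the forecast of 1.95 Å for C4-O3 came out 0.10 Å too long, which counts as a hit.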